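`Cl[C:4]([CH:10]=[C:5]=[O:6])=[O:9].COC[CH:7]=[O:1]>>COC[C@H:7]1[O:9][C:4](Cl)=[CH:10][C:5](=[O:6])[O:1]1`

`c1ccc([C:4]([CH:10]=[C:5]=[O:6])=[O:9])cc1.COC[CH:7]=[O:1]>>COC[C@H:7]1[O:9][C:4](c2ccccc2)=[CH:10][C:5](=[O:6])[O:1]1`

As drawn, from left to right, either reaction is a [4+2] cycloaddition of an alpha-oxoketene with a carbonyl compound to a 1,3-dioxin-4-one.

The chloro member and the phenyl member share one aldehyde, methoxyacetaldehyde, whose carbonyl carbon C7 carries a methoxymethyl group and a hydrogen and is double-bonded to O1. They also share the frame of the other partner: a ketene unit, in which C10 is double-bonded to C5 and C5 to O6, with C10 attached to the acyl carbon C4, which is double-bonded to O9. The chain O9, C4, C10, C5 is the four-atom component, and C7 with O1 is the two-atom component. Two bonds form in both reactions: O9-C7 joins the acyl oxygen to the aldehyde carbon, and C5-O1 joins the ketene carbon to the aldehyde oxygen. No bond breaks as drawn. C7-O1 drops to a single bond, as do O9-C4 and C10-C5, while C4-C10 rises to a double bond. The one group that differs sits on C4: a chlorine atom in the chloro member, a phenyl ring in the phenyl member. C4 belongs to neither new bond; it is bonded directly to O9, one end of O9-C7. Each product, `COC[C@@H:7]1[O:1][C:5](=[O:6])[CH:10]=[C:4](Cl)[O:9]1` for the chloro member and `COC[C@@H:7]1[O:1][C:5](=[O:6])[CH:10]=[C:4](c2ccccc2)[O:9]1` for the phenyl member, is a six-membered ring of O9, C4, C10, C5, O1 and C7, in which C7 is a saturated carbon between the two ring oxygens and C5 keeps O6 as its carbonyl oxygen.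

Gaps of 1.0 kcal/mol or less are left uncalled; no structure is optimised anew for either level: the geometries are those of B3LYP-D3(BJ)/def2-SVP; the kind of energy and the medium stay the same throughout: electronic energy, in the gas phase; either member's barrier starts from the separated molecules. At M06-2X/def2-TZVP the calculation gives 4.2 kcal/mol for the chloro member and 5.6 kcal/mol for the phenyl member; between the two lies a gap of 1.4 kcal/mol, the chloro member being the lower. At ωB97M-V/def2-TZVP one finds a barrier of 3.2 kcal/mol for the chloro member and of 4.1 kcal/mol for the phenyl member; with 0.9 kcal/mol between the two, the barriers are too close to call. With the change of level the chloro member's barrier moves by -1.0 kcal/mol and the phenyl member's by -1.5 kcal/mol: the gap (the phenyl member's barrier less the chloro member's) goes from +1.4 kcal/mol to +0.9 kcal/mol and so moves by 0.5 kcal/mol. For the 628 pairs counted in this class, which 377 reactions make up, the median size of a barrier's move is 1.3 kcal/mol, that of a gap's move 0.3 kcal/mol; 0.6 kcal/mol or less is the move of eight gaps in ten; of the 302 pairs whose gap is called at M06-2X/def2-TZVP, the order at ωB97M-V/def2-TZVP is the same in 245, the reverse in none and too close to call in 57; this pair is one of those counted. With a further pair of the class in view, the estimate of the gap at ωB97M-V/def2-TZVP is the gap at M06-2X/def2-TZVP, to within 0.6 kcal/mol in eight cases of ten; a barrier by itself moves by 1.3 kcal/mol in the median, at least twice as far as a gap (0.3 kcal/mol); what is counted is what the change of level does to a pair's gap, not the error of either level. This pair's gap moves by 0.5 kcal/mol, within the allowance of 0.6 kcal/mol; and the order that is called at M06-2X/def2-TZVP cannot be called at ωB97M-V/def2-TZVP.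

How often such an estimate holds was counted on some computed cases of the class; for further cases it may hold less often.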